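At the reactant end of the path, before any bond has started to change, there is a single molecule, `COCC1CC(=O)C1`. It is a ketone whose carbonyl carbon sits in a four-membered ring, and a methoxymethyl group hangs from the ring carbon across from that carbonyl carbon. The whole step as drawn, with labels on the reacting atoms, is `COC[C@@H:6]1[CH2:5][C:2](=O)[CH2:7]1>>COC[CH:6]=[CH2:7].O=[C:2]=[CH2:5]`.

The step drawn here, read from left to right, is a [2+2] cycloreversion of a cyclobutanone to a ketene and an alkene.

How are the ring atoms joined? The ring runs C2, C5, C6, C7 and back to C2. C2 is the carbonyl carbon and C6 is the carbon with the side chain. C5 and C7 are methylene carbons, and each of them stands between C2 and C6.

Which bonds break? Two of them do: C5-C6 and C7-C2. They are opposite sides of the ring and share no atom, and each of the four ring carbons is an end of one of them.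

What becomes of the other two ring bonds? Both stay in place. C5-C2 rises to a double bond, and C6-C7 rises to a double bond. No bond forms between atoms that were apart in the reactant. The ring is gone at the product end, and one molecule has become two.

What are the two products? One is the ketene `O=[C:2]=[CH2:5]`, in which C2 keeps its oxygen and C5 is the methylene end. The other is the alkene `COC[CH:6]=[CH2:7]`, in which C7 is the methylene end and C6 holds the side chain.

What does this step bear at its reacting atoms? C6 carries one hydrogen and the methoxymethyl group, attached through that group's methylene carbon, so the ether oxygen stands one carbon away from C6. C5 and C7 carry two hydrogens each and nothing else. C2 carries the carbonyl oxygen. The side chain passes unchanged from the reactant into the alkene, and the methyl group on its oxygen takes no part in the bond changes.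

How high is the barrier, how far have the two breaking bonds come at the saddle point, and where does that stand among steps of the same class?

At B3LYP-D3(BJ)/def2-SVP in the gas phase: electronic energies, counted from the minimum at the reactant end of the path; a bond's progress is the share made of its change in Wiberg bond order between the path's two ends. This step's barrier is 46.1 kcal/mol and its reaction energy +22.7 kcal/mol. The saddle point in numbers: C5-C6 2.58 Å (bond order 0.30) and C7-C2 1.69 Å (bond order 0.67).

On the mean the two breaking bonds have come 50% of their way at the saddle point; the 32 steps of its class computed alike show a median of 52%, eight of ten between 49% and 56%: this step lies at the lower edge of that span. Halved at the median of their reaction energies, +22.7 kcal/mol, these steps show a median of 51% at the saddle points of the less uphill half and of 52% in the other half: in this class the two halves do not part clearly; this step is of the less uphill half. Its class beside two others computed alike, in the order of their median reaction energies; each gives that median and the median of how far the bonds have come at the saddle points: 65 steps of the kind a loss of carbon dioxide from a dioxazolone to an isocyanate (the Lossen type): -46.0 kcal/mol, 45%; 162 steps of the kind a [3,3]-sigmatropic rearrangement of an allylic cyanate or thiocyanate to an isocyanate or isothiocyanate: -29.8 kcal/mol, 38%; this step's own class, 32 steps: +22.7 kcal/mol, 52%. Of every 100 steps of this step's class 97 have the bond in C5-C6's place further along at the saddle point, 0 the one in C7-C2's place, and in 3 the two are level or no call can be made; in this step C5-C6 is the further along.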